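What sits at the reacting atoms of `CC(C)(C)[S@:7](=[O:3])[S:1][CH2:2]c1ccco1>>CC(C)(C)[S:7][OH:3].c1coc([CH:2]=[S:1])c1`? On S7 you find a tert-butyl group, a double bond to O3 and a single bond to S1, and the drawing fixes the configuration at this sulfur. S1 links S7 to C2, a methylene carbon. C2 carries H2, one further hydrogen and a furan ring, joined through the ring carbon next to the ring oxygen. The step drawn here, read from left to right, is a syn elimination of a thiosulfinate over five centres, giving a thiocarbonyl compound and a sulfenic acid. Which bonds change? Compare the two sides and you can read them off. The C2-H2 bond breaks, the S1-S7 bond breaks, and the new H2-O3 bond forms. The C2-S1 bond rises to a double bond, and the S7-O3 bond drops to a single bond. What is new in the products? In the sulfenic acid `CC(C)(C)[S:7][OH:3]`, O3 now bears the former H2. In the thiocarbonyl compound `[S:1]=[CH:2]c1ccco1`, S1 now bears only C2. Geometries from B3LYP-D3(BJ)/def2-SVP; on them electronic energies in the gas phase, barriers from the reactant at its lowest located minimum. This step's barrier is 14.8 kcal/mol at B3LYP-D3(BJ)/def2-SVP and 25.5 kcal/mol at ωB97M-V/def2-TZVP: it moves by +10.7 kcal/mol. Computed alike, 96 steps of its class show a median move of +10.6 kcal/mol; eight of ten moves range from +9.5 kcal/mol to +11.8 kcal/mol: this step lies inside that span. For a next step computed alike, put the ωB97M-V/def2-TZVP barrier at the B3LYP-D3(BJ)/def2-SVP barrier plus the class's median, allowance 1.2 kcal/mol: of the steps counted, eight of ten or more bear that out. This step's own barriers, 14.8 kcal/mol at B3LYP-D3(BJ)/def2-SVP and 25.5 kcal/mol at ωB97M-V/def2-TZVP, differ by 10.7 kcal/mol; the sum with the median is 25.4 kcal/mol, 0.1 kcal/mol the distance left: within the allowance. This step is itself among the 96 steps counted.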